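`FC(F)[C:7](C(F)F)=[O+:3][O-:1].FC(F)C[OH:8]`

Study notes on one step, read from the drawing up. C7 is the carbon of the carbonyl oxide: it carries two difluoromethyl groups and is drawn with a double bond to O3. O3 bears the positive formal charge and is singly bonded to O1, the terminal oxygen, which bears the negative formal charge. Both formal charges therefore sit on the two oxygens of the carbonyl oxide. The other partner is an alcohol: O8 holds H8 and is bonded to a methylene carbon, and that methylene carbon carries one difluoromethyl group. The fluorines of the alcohol sit on the carbon beyond the methylene, whereas those of the carbonyl oxide sit on the two carbons attached directly to C7.

Written out, the step is `FC(F)[C:7](C(F)F)=[O+:3][O-:1].FC(F)C[OH:8]>>FC(F)C[O:8][C:7](C(F)F)(C(F)F)[O:3][OH:1]`.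

As drawn, from left to right, this step is an addition of the O-H bond of a single water or alcohol molecule across a carbonyl oxide, computed in the gas phase.

Going through the two sides atom by atom: C7-O8 is a new bond, O1-H8 is a new bond, and O8-H8 breaks. Two bonds form and one breaks. C7-O3 drops to a single bond. In the drawn product, C7 has four single bonds: to O3, to O8 and to the two difluoromethyl carbons. O1 is bonded to O3 and to the former H8, and the formal charges on O3 and O1 are gone.

Now along the path, starting from the reactant end. Unless something else is named, an energy here is an electronic energy at B3LYP-D3(BJ)/def2-SVP in the gas phase and a barrier is counted from the complex of the two partners. The charges are IAO charges and the bond orders are of Wiberg's kind, in the IAO basis. The atoms to watch are H8, O1, O8 and C7. 1% of the way along the stretch of the path in which the bonds change, the electronic energy at B3LYP-D3(BJ)/def2-SVP in the gas phase lies 4.2 kcal/mol above the complex of the two partners; C7-O8 measures 2.34 Å (bond order 0.11), O1-H8 measures 1.72 Å (0.13), O8-H8 measures 1.00 Å (0.74).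

Where does the transition state lie? The transition state lies at 31% of the stretch of the path in which the bonds change. How high is it? The calculation finds a 6.0 kcal/mol barrier above the complex of the two partners, in electronic energy at B3LYP-D3(BJ)/def2-SVP in the gas phase. Next to that stands a 6.2 kcal/mol barrier above the complex of the two partners, in electronic energy at ωB97M-V/def2-TZVP//B3LYP-D3(BJ)/def2-SVP in the gas phase. How far have the three forming and breaking bonds come at that saddle point? The three forming and breaking bonds have made 24% of their change in bond order at the transition state, on average: by that measure (under 40% early, over 60% late) it is early; where it lies on the way, in per cent of the stretch, is another measure.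

Along the path the bonds change in one stage. Do O1-H8 and O8-H8 change together or one after the other? Along the path O1-H8 and O8-H8 change together, and at the transition state, O1-H8 and O8-H8 are about equally far along. Where does each of the three bonds reach half of its change? O1-H8 reaches half of its change at 40% of the stretch of the path in which the bonds change, O8-H8 reaches half of its change at 41% of that stretch, and C7-O8 reaches half of its change at 43% of that stretch.

Back to C7-O8, O1-H8 and O8-H8 at the close of the stretch. 100% of the way along the stretch of the path in which the bonds change, the electronic energy at B3LYP-D3(BJ)/def2-SVP in the gas phase lies 30.1 kcal/mol below the complex of the two partners; C7-O8 measures 1.44 Å (bond order 0.92), O1-H8 measures 0.98 Å (0.82), O8-H8 measures 1.92 Å (0.05). From the point at 100% of that stretch the energy has 6.0 kcal/mol yet to fall to the minimum at the product end of the path. The path as a whole has a reaction energy of -36.1 kcal/mol between the minima at the two ends of the path, in electronic energy at B3LYP-D3(BJ)/def2-SVP in the gas phase.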